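Start with the reactant `FC(F)(F)/[C:1]([C:3](Cl)=[CH2:9])=[CH:5]/[CH3:8]`: the trifluoromethyl group sits on C1 and chlorine on C3, two of the inner carbons of the five-carbon chain C8, C5, C1, C3, C9. C8 is a methyl end, C9 is a methylene end, and C5 carries one hydrogen. The step as drawn is `FC(F)(F)/[C:1]([C:3](Cl)=[CH2:9])=[CH:5]/[CH3:8]>>FC(F)(F)/[C:1](=[C:3](\Cl)[CH3:9])[CH:5]=[CH2:8]`. Hydrogen H8 leaves C8 and lands on C9: the H8-C8 bond breaks and the H8-C9 bond forms. In the same step C8-C5 and C1-C3 rise to double bonds, while C5-C1 and C3-C9 drop to single bonds. The step drawn here, read from left to right, is a [1,5]-sigmatropic hydrogen shift.

How hard should that be? The forecaster reasoned that a strong carbon-hydrogen bond would be partly broken at the top, with the new one only partly made. The forecaster pictured the chain having to fold so that C8 and C9 could approach. It thought the trifluoromethyl group and the chlorine would change the barrier only a little. The forecaster reasoned that the new tetrasubstituted double bond would be offset by the loss of substitution on the other double bond. It argued that the trifluoromethyl group standing cis to chlorine would cost the product some energy. It concluded that the step would be close to thermoneutral and slightly uphill.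

The setting, unless another is named: electronic energy, ωB97M-V/def2-TZVP//B3LYP-D3(BJ)/def2-SVP, the gas phase, with a barrier measured from the reactant at its lowest located minimum. On that footing the calculation finds a barrier of 39.2 kcal/mol above the reactant at its lowest located minimum, in electronic energy at ωB97M-V/def2-TZVP//B3LYP-D3(BJ)/def2-SVP in the gas phase. The blind forecast of 36.0 kcal/mol for the barrier in electronic energy above the reactant at its lowest located minimum at ωB97M-V/def2-TZVP//B3LYP-D3(BJ)/def2-SVP in the gas phase proved 3.2 kcal/mol too low.

A synthetic chemist also wants to know which barrier is being quoted. Zero-point energy comes in first, with a barrier of 36.6 kcal/mol above the reactant at its lowest located minimum, in electronic energy with zero-point energy at ωB97M-V/def2-TZVP//B3LYP-D3(BJ)/def2-SVP in the gas phase. Then comes a barrier of 35.8 kcal/mol above the reactant at its lowest located minimum, in enthalpy at ωB97M-V/def2-TZVP//B3LYP-D3(BJ)/def2-SVP in the gas phase. The free energy of activation is the free-energy gap between the saddle point and the starting reactant, the quantity a rate is read from. The harmonic treatment gives a barrier of 38.1 kcal/mol above the reactant at its lowest located minimum, in free energy (harmonic, 1 atm) at ωB97M-V/def2-TZVP//B3LYP-D3(BJ)/def2-SVP in the gas phase. The treatment of the low modes gives a barrier of 37.6 kcal/mol above the reactant at its lowest located minimum, in free energy (low modes after Grimme, 1 atm) at ωB97M-V/def2-TZVP//B3LYP-D3(BJ)/def2-SVP in the gas phase. The other standard state leaves us with a barrier of 38.1 kcal/mol above the reactant at its lowest located minimum, in free energy (harmonic, 1 M) at ωB97M-V/def2-TZVP//B3LYP-D3(BJ)/def2-SVP in the gas phase, and with a barrier of 37.6 kcal/mol above the reactant at its lowest located minimum, in free energy (low modes after Grimme, 1 M) at ωB97M-V/def2-TZVP//B3LYP-D3(BJ)/def2-SVP in the gas phase.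

Every barrier so far starts from the reactant at its lowest located minimum. The path itself begins at a minimum of its own. From there the calculation has a barrier of 39.0 kcal/mol above the minimum at the reactant end of the path, in electronic energy at ωB97M-V/def2-TZVP//B3LYP-D3(BJ)/def2-SVP in the gas phase.

Now for where the step leads. The path ends with a reaction energy of 2.3 kcal/mol between the minima at the two ends of the path, in electronic energy at ωB97M-V/def2-TZVP//B3LYP-D3(BJ)/def2-SVP in the gas phase. The geometry level has a reaction energy of 2.2 kcal/mol between the minima at the two ends of the path, in electronic energy at B3LYP-D3(BJ)/def2-SVP in the gas phase. Reactant and product show a reaction energy of 2.5 kcal/mol between the reactant and the product, each at its lowest located minimum, in electronic energy at ωB97M-V/def2-TZVP//B3LYP-D3(BJ)/def2-SVP in the gas phase. The blind forecast of 1.0 kcal/mol for the reaction energy in electronic energy between the reactant and the product, each at its lowest located minimum at ωB97M-V/def2-TZVP//B3LYP-D3(BJ)/def2-SVP in the gas phase proved 1.5 kcal/mol too low, which counts as a hit.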